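`C/[CH:5]=[C:6](\C)O[C:7](=O)[NH:2]C`

What exactly happens to this carbamate when it rearranges, and how high is the barrier of that step?

Start with the groups on the reacting atoms: a methyl group sits on each of C5, C6 and N2, and C7 is the carbonyl carbon between N2 and the oxygen on C6, as the drawing of the step shows: `C/[CH:5]=[C:6](\C)O[C:7](=O)[NH:2]C>>C[C@@H:5]([C@:6]1(C)O[C:7]1=O)[NH:2]C`. A carbon-carbon bond forms, a carbon-nitrogen bond forms, a carbon-nitrogen bond breaks and a carbon-carbon double bond becomes a single bond: this pattern the step shares with the other members of its class, steps that start from one molecule, all from two public data sets, all recomputed at one level. The sorting looks at the changing bonds and at which of them share an atom, at nothing beyond in the molecule; the members hold up to 10 non-hydrogen atoms.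

The starting molecule is an open chain. C5 holds one hydrogen and is joined to C6 by a double bond, N2 holds one hydrogen, and an oxygen links C6 to C7. In this step C7-N2 breaks, C7-C6 forms and N2-C5 forms. C6-C5 drops to a single bond. The four reacting atoms C5, C6, C7 and N2 make up a ring at the saddle point.

The product holds a three-membered ring of C6, C7 and the oxygen between them, with the carbonyl group on C7. The nitrogen now stands on C5, as an amine group, and C5 and C6 are stereocentres, each drawn with a set configuration.

In this class one molecule passes through the saddle point; level, geometries and harmonic frequencies: B3LYP-D3(BJ)/def2-SVP, gas phase; both barriers count from the minimum at the reactant end of the path. The zero-point energy is the vibrational energy left at absolute zero; the saddle point's share less the starting point's is added to the electronic barrier. With zero-point energy the barrier of this step reads 77.4 kcal/mol, in electronic energy 79.0 kcal/mol: they differ by the correction, -1.6 kcal/mol. 180 of this class's steps give a median correction of -2.0 kcal/mol; their middle four fifths span -3.8 kcal/mol to -1.2 kcal/mol; the step told here lies inside that range. An estimate for a further step of the class: its electronic barrier with 2.0 kcal/mol taken off, give or take 1.8 kcal/mol; at least four counted steps in five bear that out. On this step the rule predicts 77.0 kcal/mol, the calculation finds 77.4 kcal/mol, 0.4 kcal/mol away, inside the margin.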